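Which bonds have to be broken and made, named by their atom labels, in `CC(=O)OC[c:5]1[n:4][n:2](C)[c:6](=O)[o:1]1>>CC(=O)OC[C:5]#[N+:4][N-:2]C.O=[C:6]=[O:1]`?

As drawn, from left to right, this step is a loss of carbon dioxide from a 1,3,4-oxadiazol-2(3H)-one to a nitrile imine.

C5-O1 and N2-C6 are the two bonds that break. Every pair of atoms bonded in the products is already bonded in the reactant, so the step joins no atoms that stood apart.

What does the reactant hold at these atoms? It is a five-membered ring of O1, C5, N4, N2 and C6, with a double bond between C5 and N4. O1 links C5 to C6 through two single bonds, and N2 links N4 to C6 in the same way. C6 also carries an exocyclic carbonyl oxygen. An acetoxymethyl group stands on C5 and a methyl group on N2. The reactant as drawn has no formal charges.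

What is new in the products? The ring is gone, and two open molecules stand in its place. C5-N4 rises to a triple bond, and C5 now bears only N4 and the acetoxymethyl group. C6-O1 rises to a double bond, and C6 leaves with O1 and its carbonyl oxygen as carbon dioxide. N4 carries a formal positive charge and N2 a formal negative charge, and N2 bears only N4 and its methyl group. N4-N2 is drawn as a single bond on both sides of the arrow.

Which parts of the molecule stand apart from all this? The ester group, its methylene carbon and the methyl group on N2 keep every bond they have in the reactant.

Gas phase, electronic energies, barriers from the reactant at its lowest located minimum; the geometries come from B3LYP-D3(BJ)/def2-SVP. Between B3LYP-D3(BJ)/def2-SVP and B3LYP-D3(BJ)/def2-TZVP this step's barrier moves by -3.1 kcal/mol: from 55.1 kcal/mol to 52.0 kcal/mol. The 83 steps of its class computed alike show -2.7 kcal/mol in the median for that change, eight of ten between -3.3 kcal/mol and -2.5 kcal/mol: this step lies inside that span. Add the class's median to a barrier at B3LYP-D3(BJ)/def2-SVP: in eight of ten or more of these steps the sum lay within 0.6 kcal/mol of the barrier at B3LYP-D3(BJ)/def2-TZVP; on a next step of the class allow for as much. For this step too the sum came within the allowance: 52.4 kcal/mol, 0.4 kcal/mol from its barrier at B3LYP-D3(BJ)/def2-TZVP; with nothing added the two barriers lie 3.1 kcal/mol apart; this step is one of the 83 steps counted.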